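Study notes, one substitution step. Start with the partners as drawn: `Cc1ccc[n:5]c1` and `C[CH2:2][Cl:7]`. The ring has six atoms, one of them nitrogen. N5 sits between two ring carbons that carry only hydrogen, and the ring methyl group stands on a ring carbon that is not bonded to N5. C2 is a methylene carbon carrying a methyl group and Cl7.

The whole step as drawn: `Cc1ccc[n:5]c1.C[CH2:2][Cl:7]>>Cc1ccc[n+:5]([CH2:2]C)c1.[Cl-:7]`. N5-C2 forms and C2-Cl7 breaks. Both partners on the left are neutral. On the right, N5 bears a formal positive charge and Cl7 has left as chloride.

As drawn, from left to right, this step is a Menshutkin-type alkylation of an azine at nitrogen by an alkyl halide.

Now the forecast from the structures alone. The forecaster reasoned that the methyl group on C2 would raise the barrier a little against a methyl halide. The forecaster thought the ring methyl group would nudge the nucleophilicity of N5 upward. It expected a barrier typical of a primary chloroalkane quaternizing a pyridine in a polar aprotic medium. The forecaster reasoned that the polar continuum would stabilize the separated ions. The forecaster expected a moderately exothermic reaction once each ion was dressed in the dielectric. It reasoned that the new carbon-nitrogen bond would be offset by the lost carbon-chlorine bond and by the cost of charge separation.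

What follows is electronic energy at ωB97M-V/def2-TZVP on geometries from B3LYP-D3(BJ)/ma-def2-SVP (with p functions on hydrogen) in a conductor-like polarizable continuum model of acetonitrile wherever nothing else is named, with each barrier counted from the separated molecules; the geometries were optimised in that medium too.

How high is the climb? The calculation gives a barrier of 19.9 kcal/mol in electronic energy above the separated molecules at ωB97M-V/def2-TZVP//B3LYP-D3(BJ)/ma-def2-SVP (with p functions on hydrogen) in a conductor-like polarizable continuum model of acetonitrile.

The blind forecast of 27.0 kcal/mol for the barrier in electronic energy above the separated molecules at ωB97M-V/def2-TZVP//B3LYP-D3(BJ)/ma-def2-SVP (with p functions on hydrogen) in a conductor-like polarizable continuum model of acetonitrile was 7.1 kcal/mol too high.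

What happens when only the level changes? With the saddle point and the minima on both sides kept as optimised at B3LYP-D3(BJ)/ma-def2-SVP (with p functions on hydrogen), the barrier in electronic energy above the separated molecules in a conductor-like polarizable continuum model of acetonitrile comes to 12.6 kcal/mol at B3LYP-D3(BJ)/ma-def2-SVP (with p functions on hydrogen), 15.2 kcal/mol at B3LYP-D3(BJ)/def2-TZVP, 20.2 kcal/mol at ωB97X-D/def2-TZVP and 19.9 kcal/mol at ωB97M-V/def2-TZVP.

Last come the continuum media, three of them. Going from the gas phase to a conductor-like polarizable continuum model of dichloromethane at B3LYP-D3(BJ)/ma-def2-SVP (with p functions on hydrogen), both on the geometries optimised in a conductor-like polarizable continuum model of acetonitrile, in electronic energy, lowers the barrier, counted from the separated molecules, by 7.1 kcal/mol. For the second medium, going from the gas phase to a conductor-like polarizable continuum model of acetonitrile at B3LYP-D3(BJ)/ma-def2-SVP (with p functions on hydrogen), both on the geometries optimised in a conductor-like polarizable continuum model of acetonitrile, in electronic energy, lowers the barrier, counted from the separated molecules, by 8.0 kcal/mol. And for the third, going from the gas phase to a conductor-like polarizable continuum model of water at B3LYP-D3(BJ)/ma-def2-SVP (with p functions on hydrogen), both on the geometries optimised in a conductor-like polarizable continuum model of acetonitrile, in electronic energy, lowers the barrier, counted from the separated molecules, by 8.1 kcal/mol.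

Where does the step lead? The path ends with a reaction energy of -18.0 kcal/mol in electronic energy between the minima at the two ends of the path at ωB97M-V/def2-TZVP//B3LYP-D3(BJ)/ma-def2-SVP (with p functions on hydrogen) in a conductor-like polarizable continuum model of acetonitrile. Its two ends also give a reaction energy of -26.0 kcal/mol in electronic energy between the minima at the two ends of the path at B3LYP-D3(BJ)/ma-def2-SVP (with p functions on hydrogen) in a conductor-like polarizable continuum model of acetonitrile. The two sides come to a reaction energy of -13.2 kcal/mol in electronic energy between the separate, relaxed molecules of the two sides at ωB97M-V/def2-TZVP//B3LYP-D3(BJ)/ma-def2-SVP (with p functions on hydrogen) in a conductor-like polarizable continuum model of acetonitrile.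

The blind forecast of -9.0 kcal/mol for the reaction energy in electronic energy between the separate, relaxed molecules of the two sides at ωB97M-V/def2-TZVP//B3LYP-D3(BJ)/ma-def2-SVP (with p functions on hydrogen) in a conductor-like polarizable continuum model of acetonitrile was 4.2 kcal/mol too high.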